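Notes to self on this one, structures before anything else. The reactant is `CS[C:5](=[S:1])[O:4][CH2:6][CH2:2]C(=O)N(C)C`. C5 is a thiocarbonyl carbon: it holds S1 by a double bond, and it also carries a methylthio group and O4. From O4 the chain runs to the methylene carbon C6, and C6 is joined to C2. C2 carries the dimethylamide group and H2. Walking along the atoms gives S1, C5, O4, C6, C2, H2, with the thiocarbonyl sulfur at one end of that chain and the hydrogen on the carbon next to the amide at the other.

The whole step as drawn is `CS[C:5](=[S:1])[O:4][CH2:6][CH2:2]C(=O)N(C)C>>CS[C:5]([SH:1])=[O:4].CN(C)C(=O)[CH:2]=[CH2:6]`.

The step drawn here, read from left to right, is a Chugaev elimination.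

Reading the two sides against each other: H2-S1 forms, H2-C2 breaks and C6-O4 breaks, so one bond forms and two break. C2-C6 rises to a double bond, which gives the carbon-carbon double bond of `[CH2:6]=[CH:2]C(=O)N(C)C`, with the dimethylamide group on C2 on both sides. O4-C5 rises to a double bond and C5-S1 drops to a single bond, and `CS[C:5](=[O:4])[SH:1]` carries the former H2 on S1. The methylthio group stays on C5 on both sides. The reacting atoms H2, S1, C5, O4, C6 and C2 form a ring of six atoms at the transition state.

Everything from here on comes from the calculation. Conventions for these notes: barriers are counted from the minimum at the reactant end of the path; unless something else is named they are given in electronic energy, in the gas phase, at B3LYP-D3(BJ)/def2-SVP. Also, bond orders are Wiberg bond orders in the IAO basis and charges are IAO charges.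

Look at H2 between S1 and C2, and at C6-O4: 1% into the stretch of the path in which the bonds change, the electronic energy at B3LYP-D3(BJ)/def2-SVP in the gas phase stands at 19.9 kcal/mol above the minimum at the reactant end of the path; H2-S1 is 2.23 Å long (bond order 0.05), H2-C2 is 1.10 Å long (0.87), C6-O4 is 1.49 Å long (0.87).

Where does the transition state lie? The transition state lies at 63% of the stretch of the path in which the bonds change.

How high does it stand? The calculation gives a barrier in electronic energy above the minimum at the reactant end of the path at B3LYP-D3(BJ)/def2-SVP in the gas phase that comes to 37.4 kcal/mol. Right beside it goes a barrier in electronic energy above the minimum at the reactant end of the path at ωB97M-V/def2-TZVP//B3LYP-D3(BJ)/def2-SVP in the gas phase that comes to 44.3 kcal/mol.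

How far have the bond changes come there? Judged by how far the bond changes have come at the transition state, 47% on average (under 40% early, over 60% late), the transition state is central; the per cent of the stretch says where it lies on the way, which is another measure.

Along the path the bonds change in one stage.

Same atoms again, H2 between S1 and C2, and C6-O4: 100% into the stretch of the path in which the bonds change, the electronic energy at B3LYP-D3(BJ)/def2-SVP in the gas phase stands at 23.6 kcal/mol above the minimum at the reactant end of the path; H2-S1 is 1.36 Å long (bond order 0.88), H2-C2 is 1.87 Å long (0.08), C6-O4 is 2.29 Å long (0.06).

The point at 100% of that stretch is not the path's end: its energy stands 18.5 kcal/mol above the minimum at the product end of the path. For the step as a whole the calculation finds a reaction energy in electronic energy between the minima at the two ends of the path at B3LYP-D3(BJ)/def2-SVP in the gas phase that comes to 5.1 kcal/mol.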